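The groups at the reacting atoms can be read off the reaction as drawn, `O=C1CC[N+:8](=[CH2:9])[N-:6]1.COC[C:1](C)=[CH2:3]>>COC[C@@:1]1(C)[CH2:9][N:8]2CCC(=O)[N:6]2[CH2:3]1`. The step drawn here, read from left to right, is a 1,3-dipolar cycloaddition of an azomethine imine to an alkene. In `O=C1CC[N+:8](=[CH2:9])[N-:6]1`, a five-membered ring holds N6 and N8 bonded to each other, and two methylene groups and a carbonyl group complete the ring. N8 carries the positive formal charge and a ring methylene group, and a double bond joins it to the exocyclic methylene carbon C9. N6 carries the negative formal charge and stands next to the carbonyl carbon. In the alkene `COC[C:1](C)=[CH2:3]`, C1 bears a methyl group and a methoxymethyl group, whereas C3 is a methylene end. Two bonds form: C9-C1 joins the exocyclic methylene carbon to the substituted alkene carbon, and N6-C3 joins the negatively charged nitrogen to the methylene end. C9-N8 drops to a single bond, and C1-C3 drops to a single bond. The product `COC[C@@:1]1(C)[CH2:9][N:8]2CCC(=O)[N:6]2[CH2:3]1` contains a new five-membered ring of C1, C9, N8, N6 and C3, fused to the original ring through N6 and N8. Both nitrogens now carry no formal charge, and C1 is a quaternary stereocentre bearing the methyl group, the methoxymethyl group, C9 and C3. Barriers from the separated molecules, in electronic energy, in the gas phase, on geometries optimised at B3LYP-D3(BJ)/def2-SVP. From B3LYP/def2-SVP to B3LYP-D3(BJ)/def2-SVP this step's barrier goes from 17.9 kcal/mol to 8.2 kcal/mol: by -9.7 kcal/mol. The 339 steps of its class computed alike show -9.6 kcal/mol in the median for that change, eight of ten between -10.8 kcal/mol and -8.3 kcal/mol: this step lies inside that span. For a next step computed alike expect the barrier at B3LYP-D3(BJ)/def2-SVP within 1.3 kcal/mol of its barrier at B3LYP/def2-SVP plus the class's median: eight of ten or more of the counted steps lay inside. This step's own barriers, 17.9 kcal/mol at B3LYP/def2-SVP and 8.2 kcal/mol at B3LYP-D3(BJ)/def2-SVP, differ by 9.7 kcal/mol; the sum with the median is 8.3 kcal/mol, 0.1 kcal/mol the distance left: within the allowance. This step belongs to the 339 steps counted.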